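`C[Si](C)(C)/[CH:7]=[CH:4]/[CH2:3][B:5](Cl)Cl>>C[Si](C)(C)[C@H:7]([CH:4]=[CH2:3])[B:5](Cl)Cl`

`FC(F)(F)c1cccc(/[CH:7]=[CH:4]/[CH2:3][B:5](Cl)Cl)c1>>FC(F)(F)c1cccc([C@@H:7]([CH:4]=[CH2:3])[B:5](Cl)Cl)c1`

Each of the two reactions drawn here, read from left to right, is a 1,3-borotropic shift of an allylboron compound.

Swap one group on C7 and you go from one starting material to the other: the trimethylsilyl member has a silicon atom bearing three methyl groups there, and the 3-(trifluoromethyl)phenyl member has a benzene ring. The rest of the two drawings is identical. Each reactant has a three-carbon allyl chain, C3, C4 and C7. C3 is a methylene carbon and carries the boron atom B5, which also bears two chlorines. C4 and C7 are joined by a trans double bond, and each of them carries one hydrogen.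

Both reactions make the same bond changes in one drawn step. B5-C7 forms and B5-C3 breaks, so the boron ends up on the other end of the chain. C4-C7 drops to a single bond and C3-C4 rises to a double bond.

The changed group stands directly on C7, the carbon that takes up the boron. In the trimethylsilyl member, C7 is bonded straight to silicon. In the 3-(trifluoromethyl)phenyl member, C7 is bonded to a ring carbon, and the trifluoromethyl group sits meta to that carbon, away from the reacting atoms.

Each product has a terminal vinyl group made of C4 and C3. C7 is now a stereocentre carrying hydrogen, that vinyl group, the dichloroboryl group and the changed group.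

Electronic energy and the gas phase apply to every barrier here; gaps of 1.0 kcal/mol or less are left uncalled; the geometries come from B3LYP-D3(BJ)/def2-SVP for both levels; either member's barrier starts from the reactant at its lowest located minimum.

The trimethylsilyl member comes to a barrier of 24.7 kcal/mol at B3LYP/def2-SVP, the 3-(trifluoromethyl)phenyl member to one of 28.7 kcal/mol, a gap of 4.0 kcal/mol with the trimethylsilyl member as the lower.

The barriers at B3LYP-D3(BJ)/def2-SVP are 21.2 kcal/mol for the trimethylsilyl member and 26.1 kcal/mol for the 3-(trifluoromethyl)phenyl member: the two lie 4.9 kcal/mol apart, and the trimethylsilyl member has the lower barrier.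

The barriers move by -3.5 kcal/mol for the trimethylsilyl member and by -2.6 kcal/mol for the 3-(trifluoromethyl)phenyl member between B3LYP/def2-SVP and B3LYP-D3(BJ)/def2-SVP; the gap, the 3-(trifluoromethyl)phenyl member's barrier less the trimethylsilyl member's, goes from +4.0 kcal/mol to +4.9 kcal/mol: a move of 0.9 kcal/mol.

Across 90 counted pairs of 91 reactions in this class, a single barrier moves by a median of 2.5 kcal/mol, the gap of a pair by a median of 0.8 kcal/mol, signs left aside; eight of ten gaps stay within 1.1 kcal/mol; among the 57 pairs with a called gap at B3LYP/def2-SVP the order is the same at B3LYP-D3(BJ)/def2-SVP for 52, the other way round for none and too close to call for 5; the count takes in this pair too.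

Where a further pair of the class comes in, the gap at B3LYP-D3(BJ)/def2-SVP is usually found within 1.1 kcal/mol of the gap at B3LYP/def2-SVP; the barriers themselves move at least twice as far: 2.5 kcal/mol in the median against 0.8 kcal/mol; how true either level is lies outside these numbers.

Here the gap moves by 0.9 kcal/mol, which is within the allowance of 1.1 kcal/mol; the pair's order holds: the trimethylsilyl member has the lower barrier at B3LYP/def2-SVP and at B3LYP-D3(BJ)/def2-SVP.

How often such an estimate holds was counted on some computed cases of the class; for further cases it may hold less often.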